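`CC[N-:8]/[N+:1](C)=[N:2]/C.FC(F)[C:4]#[CH:6]>>CC[N:8]1[N:1](C)[N:2](C)[CH:6]=[C:4]1C(F)F`

`CC[N-:8]/[N+:1](C)=[N:2]/C.CO[C:4]#[CH:6]>>CC[N:8]1[N:1](C)[N:2](C)[CH:6]=[C:4]1OC`

One class holds both reactions shown: taken from left to right as drawn, either one is a 1,3-dipolar cycloaddition of an azimine to an alkyne.

A single group separates the two reactions: C4 of the alkyne carries a difluoromethyl group in the difluoromethyl member and a methoxy group in the methoxy member. In each member the left-hand side holds two separate molecules. One is the azimine, an open chain of three nitrogen atoms, N8, N1 and N2, with an ethyl group on N8 and a methyl group on each of N1 and N2; it has a formal negative charge on N8 and a formal positive charge on N1. The other is the alkyne, with a hydrogen on C6. The right-hand side holds one uncharged molecule, built on a five-membered ring of N8, N1, N2, C6 and C4. Two bonds are new on the right-hand side, N2-C6 and N8-C4, and they join the ends of the nitrogen chain to the two alkyne carbons. N2-N1 is double on the left-hand side and single on the right-hand side; C6-C4 is triple on the left-hand side and double on the right-hand side. No link between two atoms is gone. On both sides the varied group stands directly on C4, an atom whose bonds change; in the product, C4 is the ring carbon bonded to N8.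

Lower means further towards the negative; at 1.0 kcal/mol or less apart, two reaction energies are too close to call; only the level changes; the reaction energies stay electronic and in the gas phase; both reaction energies are defined alike: the difference between the separate, relaxed molecules of the two sides, with the left-hand side subtracted; the structures of reactants and products were optimised once, at B3LYP-D3(BJ)/def2-SVP, and both levels use them.

For the reaction energy at B3LYP-D3(BJ)/def2-SVP the calculation returns -60.9 kcal/mol for the difluoromethyl member and -62.6 kcal/mol for the methoxy member: the methoxy member is lower in reaction energy by 1.7 kcal/mol.

At B3LYP-D3(BJ)/def2-TZVP, -51.4 kcal/mol is computed as the reaction energy of the difluoromethyl member, -54.3 kcal/mol as that of the methoxy member; the difference comes to 2.9 kcal/mol, and the lower value belongs to the methoxy member.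

The difference, the methoxy member's reaction energy less the difluoromethyl member's, is itself a reaction energy: that of a formal exchange, the methoxy member's reaction run forwards and the difluoromethyl member's run backwards.

On going from B3LYP-D3(BJ)/def2-SVP to B3LYP-D3(BJ)/def2-TZVP the reaction energy of the difluoromethyl member shifts by +9.5 kcal/mol, the one of the methoxy member by +8.3 kcal/mol; with its sign, the difference is -1.7 kcal/mol before and -2.9 kcal/mol after the change, 1.2 kcal/mol apart.

In this class, where 570 pairs of 377 reactions are counted, signs aside, the median is 9.5 kcal/mol for a reaction energy's shift and 1.1 kcal/mol for a difference's change, and 1.8 kcal/mol bounds the change in eight pairs out of ten; 447 pairs can be ranked at B3LYP-D3(BJ)/def2-SVP, and at B3LYP-D3(BJ)/def2-TZVP the ranking is unchanged in 411, reversed in none and lost, as too close, in 36; that count includes this pair.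

For one more pair from the class, carry the difference at B3LYP-D3(BJ)/def2-SVP over unchanged; eight times out of ten the difference at B3LYP-D3(BJ)/def2-TZVP lies within 1.8 kcal/mol of that; the ranking is kept in 411 of 447 ranked pairs; the 1.1 kcal/mol of a difference compares with 9.5 kcal/mol for a reaction energy on its own: at least double; the counts compare one setting with the other and give no verdict on either level.

This pair: a change of 1.2 kcal/mol in the difference, within the 1.8 kcal/mol that covers eight pairs in ten; the methoxy member stays the lower member, at B3LYP-D3(BJ)/def2-SVP and at B3LYP-D3(BJ)/def2-TZVP.

How often such an estimate holds was counted on some computed cases of the class; for further cases it may hold less often.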